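`C[C:5](=[CH2:2])[C-:3](C#N)[N+:6](C)=[CH2:8]>>C[C:5]1=[C:3](C#N)[N:6](C)[CH2:8][CH2:2]1`

`CCC[C-:3]([C:5](C)=[CH2:2])[N+:6](C)=[CH2:8]>>CCC[C:3]1=[C:5](C)[CH2:2][CH2:8][N:6]1C`

The pair shown is made of two reactions of a single class: each time, from left to right as drawn, a 1,5-electrocyclisation of a C-vinyl azomethine ylide.

The cyano member and the propyl member share one five-atom chain, C2, C5, C3, N6 and C8, with a methyl group on C5 and a methyl group on N6. On the left-hand side each member is an open chain: C2 and C5 are joined by a double bond, N6 and C8 are joined by a double bond, C3 bears the formal negative charge and N6 the formal positive charge. On the right-hand side each member is a neutral five-membered ring made of those five atoms. In both members the right-hand side has one bond that the left-hand side lacks, the new single bond C8-C2, which closes the ring. No connection between two atoms is gone: C5-C2 drops to a single bond, N6-C8 drops to a single bond, and C3-C5 rises to a double bond. The one group that is changed stands on C3, a cyano group in the cyano member and a propyl group in the propyl member. On each side that group sits directly on an atom whose bonds change: on the carbon with the negative charge at the left, and on a ring carbon of the new double bond at the right.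

Both reaction energies are defined alike: the difference between the reactant and the product, each at its lowest located minimum, with the left-hand side subtracted; lower means further towards the negative; at 1.0 kcal/mol or less apart, two reaction energies are too close to call; the same structures, optimised at B3LYP-D3(BJ)/def2-SVP, are used for both kinds of energy, and the harmonic frequencies come from that level; the reaction energies compared come from the single level B3LYP-D3(BJ)/def2-SVP, for the gas phase; the conditions behind a free energy are an ideal gas at 1 atm for each molecule, and 298.15 K.

In electronic energy, -36.3 kcal/mol is computed as the reaction energy of the cyano member, -45.6 kcal/mol as that of the propyl member: the propyl member is lower in reaction energy by 9.3 kcal/mol.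

The cyano member's reaction energy in free energy amounts to -34.3 kcal/mol, the propyl member's to -43.3 kcal/mol; the propyl member's reaction energy is the lower of the two, by 9.0 kcal/mol.

On paper, the propyl member's reaction forwards and the cyano member's backwards add up to an exchange, whose energy is the propyl member's reaction energy less the cyano member's.

The step from electronic energy to free energy changes the reaction energy of the cyano member by +2.0 kcal/mol and that of the propyl member by +2.3 kcal/mol: the difference goes from -9.3 kcal/mol to -9.0 kcal/mol, a change of 0.3 kcal/mol.

Within the class (154 counted pairs from 112 reactions), the median shift of a reaction energy is 2.7 kcal/mol in size, the median change of a difference 0.3 kcal/mol; eight in ten differences change by 0.8 kcal/mol or less; for the 132 pairs that can be ranked in electronic energy, the ranking in free energy is the same in 125, reversed in none and too close to call in 7; this pair is one of the pairs counted for the class.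

In the case of one more pair from this class, the difference in electronic energy serves as the estimate in free energy, to within 0.8 kcal/mol eight times out of ten; the lower member stays the lower in 125 of 132 pairs that can be ranked; single reaction energies are shifted at least twice as much, 2.7 kcal/mol against 0.3 kcal/mol in the median; agreement between the two settings is counted; the accuracy of the harmonic treatment is a separate matter.

In this pair the difference changes by 0.3 kcal/mol, within the rule's 0.8 kcal/mol; in electronic energy as in free energy, the lower reaction energy belongs to the propyl member.

How often such an estimate holds was counted on some computed cases of the class; for further cases it may hold less often.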